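I start with the drawing: `c1ccc([N-:3][N+:5]#[CH:1])cc1.COC[CH:6]=[CH2:9]>>COC[C@H:6]1[CH:1]=[N:5][N:3](c2ccccc2)[CH2:9]1`

On the left stands the nitrile imine `[CH:1]#[N+:5][N-:3]c1ccccc1`. Its chain runs C1, N5, N3. C1 is a carbon at the open end of the chain, and it carries one hydrogen and no other group. N5 sits next to C1, with a triple bond to it and a formal plus charge. N3 sits at the other end of the chain, with a formal minus charge, and it bears the phenyl ring. The partner is the alkene `[CH2:9]=[CH:6]COC`. Its double bond is C6-C9. C9 is a bare methylene end. C6 carries one hydrogen and the methoxymethyl group, whose oxygen stands one carbon away from C6.

Now the right side. The product is `COC[C@H:6]1[CH:1]=[N:5][N:3](c2ccccc2)[CH2:9]1`. Its ring has five atoms: C1, N5, N3, C9 and C6. I read off what that takes. C1-C6 forms. N3-C9 forms. That makes two new bonds. So the carbon end of the chain, C1, pairs with the substituted alkene carbon C6, and N3 pairs with the methylene end C9. C6-C9 drops to a single bond. C1-N5 is drawn triple on the left and double on the right. C1 keeps its hydrogen. The phenyl ring stays on N3, and the methoxymethyl group stays on C6.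

As drawn, from left to right, this step is a 1,3-dipolar cycloaddition of a nitrile imine to an alkene.

Now I turn to the path itself. What follows is electronic energy at B3LYP-D3(BJ)/def2-SVP in the gas phase, with each barrier counted from the complex of the two partners, wherever nothing else is named. By bond order is meant the Wiberg bond order in the IAO basis.

Where does the transition state lie? 29% of the stretch of the path in which the bonds change lies before the transition state. The atoms to watch are C1 and C6, and N3 and C9. The point at 29% of the stretch of the path in which the bonds change has an electronic energy at B3LYP-D3(BJ)/def2-SVP in the gas phase of 9.0 kcal/mol above the complex of the two partners, with 2.31 Å for C1-C6 (bond order 0.24), 2.48 Å for N3-C9 (0.19).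

How high is the barrier to closing C1-C6 and N3-C9? The calculation gives a 9.0 kcal/mol barrier above the complex of the two partners, in electronic energy at B3LYP-D3(BJ)/def2-SVP in the gas phase, with a 10.8 kcal/mol barrier above the complex of the two partners, in electronic energy at ωB97M-V/def2-TZVP//B3LYP-D3(BJ)/def2-SVP in the gas phase beside it.

How far have C1-C6 and N3-C9 come at the transition state? The two forming bonds have made 22% of their change in bond order at the transition state, on average: by that measure (under 40% early, over 60% late) it is early; where it lies on the way, in per cent of the stretch, is another measure. The path runs in one stage.

C1-C6 and N3-C9 are again the bonds I read. The point at 97% of the stretch of the path in which the bonds change has an electronic energy at B3LYP-D3(BJ)/def2-SVP in the gas phase of 40.4 kcal/mol below the complex of the two partners, with 1.53 Å for C1-C6 (bond order 0.97), 1.70 Å for N3-C9 (0.87). The path goes on beyond the point at 97% of that stretch: the energy there is still 18.2 kcal/mol above the minimum at the product end of the path. The calculation puts the whole step at a reaction energy of -58.6 kcal/mol between the minima at the two ends of the path, in electronic energy at B3LYP-D3(BJ)/def2-SVP in the gas phase.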